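`CO[CH:1]=[C:9]=O.CC(C)C=[C:8]=[O:4]`

Two bonds have to be made, C1-C8 and C9-O4, in the reaction `CO[CH:1]=[C:9]=O.CC(C)C=[C:8]=[O:4]>>CO[C@H:1]1[C:9](=O)[O:4]/[C:8]1=C\C(C)C`. Two existing bonds remain as bonds: C1-C9 drops to a single bond, and C8-O4 drops to a single bond. Reading the two partners in turn makes their roles plain. The methoxyketene `CO[CH:1]=[C:9]=O` carries a methoxy group and a hydrogen on C1, and C1 is double-bonded to C9, the carbon that bears the ketene oxygen. That oxygen forms no new bond: in the product it stands as the carbonyl oxygen on C9. The isopropylketene `CC(C)C=[C:8]=[O:4]` uses another part of its chain. Its C8 is double-bonded to O4 and also to the carbon that bears the isopropyl group and a hydrogen. That carbon-carbon double bond is carried through as drawn, and it stands outside the ring, on C8, in the product `CO[C@H:1]1[C:9](=O)[O:4]/[C:8]1=C\C(C)C`. So one ketene reacts across its carbon-carbon double bond and the other across its carbon-oxygen double bond. The product's ring is four-membered, with three carbons and one oxygen, and it is a lactone. Its atoms run C1, C9, O4, C8 and back to C1, so every bond named above is a side of that ring. C9 ends as the carbonyl carbon of the lactone, joined to O4, and C8 ends as the ring carbon that holds the exocyclic double bond. C1 keeps its methoxy group and its hydrogen and is drawn as a stereocentre. All of this belongs to the same step, with one saddle point between the complex of the two ketenes and the lactone. What remains is the height of that saddle point.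

Each number in a solvent rests on single points at the gas-phase geometries, in electronic energy at B3LYP-D3(BJ)/def2-SVP, and is set against the gas phase; the barrier is counted from the complex of the two partners; up to 0.5 kcal/mol counts as about the same. For this step the calculation gives a barrier of 16.8 kcal/mol in the gas phase. Acetonitrile lowers the barrier by 1.6 kcal/mol in the conductor-like model and lowers it by 1.9 kcal/mol in SMD. Toluene lowers the barrier by 0.9 kcal/mol in the conductor-like model and lowers it by 1.0 kcal/mol in SMD. Of the two solvents in the conductor-like model, acetonitrile gives the lower barrier, by 0.7 kcal/mol. Charges are IAO charges. The labelled atoms are, as drawn, C1, the carbon with the methoxy group, C9 and C8, the carbon bearing oxygen in each ketene, and O4, the oxygen of the isopropylketene; at them C1-C8 forms and C9-O4 forms, while C1-C9 drops to a single bond and C8-O4 drops to a single bond. At the transition state the labelled atoms bear about as much charge, signs aside, as at the reactant end of the path. In every 100 steps computed alike whose labelled atoms bear about as much charge, signs aside, at the transition state, acetonitrile in the conductor-like model lowers the barrier in 54, raises it in 13 and leaves it about the same in 33: this step belongs to the 54 with the lower barrier; in SMD acetonitrile lowers this step's barrier.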